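`N[c:9]1[cH:8]n[n:7][nH:4]1`

A: C9-H8 forms and C8-H8 breaks. H8 leaves the ring carbon C8 of `N[c:9]1[cH:8]n[n:7][nH:4]1` and lands on its neighbour C9, the carbon that bears the amino group.

B: What does that leave behind in the drawing?

A: `N[C@H:9]1[C:8]#[N+][N-:7][NH:4]1`. C9 now carries four substituents: the amino nitrogen, the former H8, C8 and N4. C8 has no hydrogen and is drawn with a triple bond to the adjacent nitrogen, which bears a positive formal charge. N7 bears the negative one. The ring of the molecule still has five members.

B: And at the saddle point?

A: H8, C8 and C9 make up a ring of three reacting atoms there. N4 and N7 lie outside that ring.

B: Where were the geometries found?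

A: The saddle point and the minima on both sides were optimised at B3LYP-D3(BJ)/def2-SVP. The other levels are single points on those structures. For the convention: unless something else is named, an energy here is an electronic energy at B3LYP-D3(BJ)/def2-SVP in the gas phase, and a barrier is counted from the minimum at the reactant end of the path.

B: Then the open questions. How high is the barrier for this hydrogen shift? By how much does the number differ once another level is named beside it?

A: Shifts come ahead of the barriers themselves. I start by leaving out the dispersion term, with the same basis set: in electronic energy in the gas phase, the change from B3LYP-D3(BJ)/def2-SVP to B3LYP/def2-SVP//B3LYP-D3(BJ)/def2-SVP moves the barrier, counted from the minimum at the reactant end of the path, by 0.1 kcal/mol, which counts as about the same.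

B: Next in the list?

A: Here both parts of the name are new: in electronic energy in the gas phase, the change from B3LYP-D3(BJ)/def2-SVP to M06-2X/def2-TZVP//B3LYP-D3(BJ)/def2-SVP lowers the barrier, counted from the minimum at the reactant end of the path, by 2.0 kcal/mol.

B: And the remaining level, which shares that basis set?

A: For that one, in electronic energy in the gas phase, the change from B3LYP-D3(BJ)/def2-SVP to ωB97M-V/def2-TZVP//B3LYP-D3(BJ)/def2-SVP lowers the barrier, counted from the minimum at the reactant end of the path, by 4.8 kcal/mol.

B: Now the barriers, in the same order of levels.

A: For the migration of H8, the barrier in electronic energy above the minimum at the reactant end of the path in the gas phase, always with the saddle point and the minima on both sides as optimised at B3LYP-D3(BJ)/def2-SVP, comes to 89.1 kcal/mol at B3LYP-D3(BJ)/def2-SVP, 89.2 kcal/mol at B3LYP/def2-SVP, 87.1 kcal/mol at M06-2X/def2-TZVP and 84.3 kcal/mol at ωB97M-V/def2-TZVP.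

B: What about the energy of the product side?

A: At the level of the geometries, the computed path ends with an 86.5 kcal/mol reaction energy in electronic energy between the minima at the two ends of the path at B3LYP-D3(BJ)/def2-SVP in the gas phase. Leaving out the dispersion term yields an 86.6 kcal/mol reaction energy in electronic energy between the minima at the two ends of the path at B3LYP/def2-SVP//B3LYP-D3(BJ)/def2-SVP in the gas phase. The third level in the order has an 84.4 kcal/mol reaction energy in electronic energy between the minima at the two ends of the path at M06-2X/def2-TZVP//B3LYP-D3(BJ)/def2-SVP in the gas phase. The fourth has an 81.3 kcal/mol reaction energy in electronic energy between the minima at the two ends of the path at ωB97M-V/def2-TZVP//B3LYP-D3(BJ)/def2-SVP in the gas phase.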